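In `[CH2:5]=[CH:2][CH:1]=[O:6].C1C[CH:4]=[CH:3]1>>C1C[C@H:4]2[O:6][CH:1]=[CH:2][CH2:5][C@@H:3]12` the bonds to be made are C5-C3 and O6-C4, while C5-C2, C1-O6 and C3-C4 each drop to a single bond and C2-C1 rises to a double bond. The step drawn here, read from left to right, is a hetero-Diels-Alder reaction of a heterodiene with an alkene. The heterodiene is `[CH2:5]=[CH:2][CH:1]=[O:6]`, acrolein, a chain of four heavy atoms running C5, C2, C1, O6. C5 is a terminal methylene carbon with two hydrogens, doubly bonded to C2 in the reactant. C1 is an aldehyde carbon, doubly bonded to the oxygen O6. C2 and C1 bear one hydrogen each, O6 bears no further atom, and the single bond C2-C1 links the two double bonds. The alkene is `[CH:4]1=[CH:3]CC1`, cyclobutene. Its doubly bonded ring atoms are C3 and C4, each with one hydrogen and each joined to a ring methylene. The two methylenes are bonded to each other, which completes the four-membered ring. As drawn, the reacting atoms carry hydrogens and, at C3 and C4, those ring methylenes, and nothing else stands on them. The two ends of the heterodiene differ, a carbon at C5 and an oxygen at O6, whereas C3 and C4 carry the same groups in the drawn alkene. The terminal carbon C5 becomes attached to C3, and the oxygen O6 becomes attached to C4. Every link present in the two reactants survives in the product, and no bond breaks. The product is `[CH:2]1=[CH:1][O:6][C@@H:4]2CC[C@@H:3]2[CH2:5]1`, a bicyclic enol ether. Its six-membered ring runs O6, C1, C2, C5, C3, C4, and it shares the bond C3-C4 with the four-membered ring carried over from the alkene. In this product O6 is bonded to C1 and C4, C1 and C2 are the doubly bonded pair next to the oxygen, and C5 is a ring methylene. C3 and C4 are the two ring-fusion atoms, each still with one hydrogen. At the saddle point of this step the reacting atoms form a ring of six atoms, and the arrangement is endo. Counted from the complex of the two partners, the energies are electronic, at B3LYP-D3(BJ)/def2-SVP in the gas phase; how far a bond has come is measured by the share made of its change in Wiberg bond order from end to end of the path. The barrier comes to 16.7 kcal/mol, the reaction energy to -34.2 kcal/mol. The saddle point has C5-C3 at 2.02 Å (bond order 0.47) and O6-C4 at 2.26 Å (bond order 0.25). At the saddle point the two forming bonds have come 36% of their way on the mean; its class, 165 steps computed alike, has a median of 35%, with eight of ten from 28% to 42%: this step lies inside that span. These steps split at their median reaction energy, -29.0 kcal/mol: the more downhill half has its saddle points at a median of 30%, the other half at 39%: in this class the bonds have come less far at the saddle points of the more downhill steps; this step is of the more downhill half. Three classes computed alike, in the order of their median reaction energies, each with that median and with the median of how far the bonds have come at its saddle points: 120 steps of the kind an epoxidation of an alkene by a peracid (the Prilezhaev reaction): -52.6 kcal/mol, 28%; this step's own class, 165 steps: -29.0 kcal/mol, 35%; 333 steps of the kind a cheletropic loss of carbon monoxide from a cyclic ketone to a diene: +28.4 kcal/mol, 58%. Over the steps of this step's class the bond in C5-C3's place is the further along at the saddle point in 63 of every 100, the one in O6-C4's place in 0; in 37 the two are level or no call can be made; in this step C5-C3 is the further along.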